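The ethyl member: `CCc1ccc[n:2][c:8]1[N:9]=[N+:4]=[N-:1]>>CCc1ccc[n:2]2[c:8]1[n:9][n:4][n:1]2`. The acetoxymethyl member: `CC(=O)OCc1ccc[n:2][c:8]1[N:9]=[N+:4]=[N-:1]>>CC(=O)OCc1ccc[n:2]2[c:8]1[n:9][n:4][n:1]2`. The two reactions shown share their class: either one, taken from left to right as drawn, is an azide-tetrazole ring closure.

A single change separates the two structures: the ethyl group of the ethyl member is replaced by an acetoxymethyl group in the acetoxymethyl member. The left-hand side of each reaction is a six-membered ring with one ring nitrogen, N2. The ring atom bonded to N2, C8, carries an azide group: N9 is bonded to C8, N4 to N9 and N1 to N4, with a formal positive charge on N4 and a formal negative charge on N1. The right-hand side of each reaction is a bicyclic molecule, a six-membered ring fused to a five-membered tetrazole ring. The tetrazole ring consists of N2, C8, N9, N4 and N1, and it shares N2 and C8 with the six-membered ring. In both reactions the right-hand side has one bond that the left-hand side lacks, N2-N1, which joins the end of the azide group to the ring nitrogen. No bond of the left-hand side is gone; the two formal charges are. The changed group stands on the same ring carbon on both sides of each reaction. That carbon is next to C8, and the group is bonded to none of the labelled atoms.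

Structures are not part of the comparison: reactants and products are those optimised at B3LYP-D3(BJ)/def2-SVP for both levels; what is compared throughout is the electronic reaction energy in the gas phase; two reaction energies within 1.0 kcal/mol of each other are too close to call; otherwise the more negative one is named as the lower; for both members the reaction energy is taken between the reactant and the product, each at its lowest located minimum, right-hand side less left-hand side. At B3LYP-D3(BJ)/def2-SVP the ethyl member shows a reaction energy of -0.3 kcal/mol, the acetoxymethyl member one of 0.7 kcal/mol: a difference of 1.0 kcal/mol, too close to call. At B3LYP-D3(BJ)/def2-TZVP, -0.4 kcal/mol is computed as the reaction energy of the ethyl member, 0.7 kcal/mol as that of the acetoxymethyl member, so that the ethyl member lies 1.1 kcal/mol lower. The difference, the acetoxymethyl member's reaction energy less the ethyl member's, is itself a reaction energy: that of a formal exchange, the acetoxymethyl member's reaction run forwards and the ethyl member's run backwards. The shifts from B3LYP-D3(BJ)/def2-SVP to B3LYP-D3(BJ)/def2-TZVP are -0.1 kcal/mol (the ethyl member) and 0.0 kcal/mol (the acetoxymethyl member); the difference between the two changes by 0.1 kcal/mol, from +1.0 kcal/mol to +1.1 kcal/mol. In this class, where 447 pairs of 391 reactions are counted, by size, reaction energies shift by 0.1 kcal/mol in the median and differences change by 0.1 kcal/mol; eight in ten differences change by no more than 0.3 kcal/mol; 162 pairs can be ranked at B3LYP-D3(BJ)/def2-SVP, and at B3LYP-D3(BJ)/def2-TZVP the ranking is unchanged in 153, reversed in none and lost, as too close, in 9; this pair was itself counted for the class. For a pair of the class that was not counted, take the difference at B3LYP-D3(BJ)/def2-TZVP to be its value at B3LYP-D3(BJ)/def2-SVP: within 0.3 kcal/mol of that value eight times out of ten; the ranking is kept in 153 of 162 ranked pairs; single reaction energies are shifted no more than differences in this class: 0.1 kcal/mol against 0.1 kcal/mol in the median; whether either level is right in itself, these counts do not say. Carried over unchanged, this pair's difference would be off by 0.1 kcal/mol, within the 0.3 kcal/mol allowed; the call is too close at B3LYP-D3(BJ)/def2-SVP; at B3LYP-D3(BJ)/def2-TZVP the lower reaction energy belongs to the ethyl member.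

How often such an estimate holds was counted on some computed cases of the class; for further cases it may hold less often.

B3LYP-D3(BJ)/def2-TZVP puts the reaction energies too high: on the same geometries ωB97M-V/def2-TZVP gives -4.9 kcal/mol for the acetoxymethyl member and -6.1 kcal/mol for the ethyl member. In electronic energy the step for the acetoxymethyl member is therefore downhill, not uphill.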